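In `C[C:6]1=[CH:5][CH2:1][CH:10]=[C:3](c2ccc([N+](=O)[O-])cc2)[CH2:8]1>>C[c:6]1[cH:5][cH:1][cH:10][c:3](-c2ccc([N+](=O)[O-])cc2)[cH:8]1.[H][H]` the bond H1-H8 has to be made, and the bonds H1-C1 and C8-H8 have to be broken. As drawn, from left to right, this step is a loss of dihydrogen from a cyclohexa-1,4-diene to an arene. The reactant `C[C:6]1=[CH:5][CH2:1][CH:10]=[C:3](c2ccc([N+](=O)[O-])cc2)[CH2:8]1` is a six-membered carbon ring with two ring double bonds and two ring methylene groups, and it carries a methyl group and a para-nitrophenyl group. C1 is one methylene carbon: it bears H1 and a second hydrogen, and its ring neighbours are C5 and C10. C8 is the other methylene carbon, across the ring from C1: it bears H8 and a second hydrogen, and its ring neighbours are C6 and C3. C6 bears the methyl group and is double-bonded to C5. C3 bears the para-nitrophenyl group and is double-bonded to C10. H1 and H8 start on separate ring carbons and end up bonded to each other in `[H][H]`, dihydrogen. The other product, `C[c:6]1[cH:5][cH:1][cH:10][c:3](-c2ccc([N+](=O)[O-])cc2)[cH:8]1`, is a biphenyl, with the methyl and para-nitrophenyl groups meta to each other on the ring that came from the diene. C1-C5, C1-C10, C6-C8 and C8-C3 are drawn single in the reactant and gain double-bond character in the arene. C5-C6 and C3-C10 are drawn double in the reactant and lose double-bond character in the arene. Every barrier is taken from the reactant at its lowest located minimum; one level serves throughout, B3LYP-D3(BJ)/def2-SVP, and the energies are electronic; a solvent model enters by single points alone, on the geometries optimised in the gas phase. In a conductor-like polarizable continuum model of acetonitrile this step's barrier is 46.1 kcal/mol; in the SMD (solvation model based on density) continuum model of acetonitrile it is 46.4 kcal/mol: the change of model shifts the barrier by +0.3 kcal/mol. Among the steps counted for the class, 117 in all, a median shift of +0.3 kcal/mol is found, and a span of +0.2 kcal/mol to +0.3 kcal/mol for eight of ten; this step is one of the counted; it lies at the upper edge of that span. As for a further step of this class, add 0.3 kcal/mol to its barrier in the conductor-like model of acetonitrile to estimate the one in the SMD model of acetonitrile; that estimate has a margin of 0.1 kcal/mol, the farthest that the span runs from its median; the margin speaks of the shift alone and leaves open whether either model is right. For the step at hand, 46.1 kcal/mol plus 0.3 kcal/mol gives 46.4 kcal/mol, the very value computed in the SMD model of acetonitrile, to the tenth; with nothing added the gap would be 0.3 kcal/mol.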